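Which bonds change between the labelled atoms in the step `C[Si:8](C)(C)[CH2:5][C:3](c1ccncc1)=[O:4]>>C[Si:8](C)(C)[O:4][C:3](c1ccncc1)=[CH2:5]`, and what barrier belongs to it in two kinds of calculation? C5 carries a trimethylsilyl group through its bond to Si8, two hydrogens, and the carbonyl carbon C3. C3 bears the doubly bonded oxygen O4 and a pyridine ring, attached through the ring carbon opposite the ring nitrogen. The step drawn here, read from left to right, is a 1,3-shift of a silyl group from carbon to oxygen. The reactant is a ketone with the pyridine ring on one side of its carbonyl group and the silicon-bearing methylene C5 on the other. Si8 has four carbon neighbours: three methyl groups and C5. O4 is bonded to C3 alone, and no atom of either molecule carries a formal charge. One bond forms, one breaks, and two change their order. The Si8-O4 bond forms, and the Si8-C5 bond breaks. In the same step C5-C3 rises to a double bond and C3-O4 drops to a single bond. The three methyl groups stay on Si8, the two hydrogens stay on C5, and the pyridine ring stays on C3, with no bond of the ring among those that change. The product is a silyl enol ether: O4 now bears Si8 and C3, and C5 is a methylene end doubly bonded to C3.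

Barriers from the reactant at its lowest located minimum, in electronic energy, in the gas phase, on geometries optimised at B3LYP-D3(BJ)/def2-SVP. Between B3LYP-D3(BJ)/def2-SVP and ωB97M-V/def2-TZVP this step's barrier moves by -3.6 kcal/mol: from 34.2 kcal/mol to 30.6 kcal/mol. Over 118 steps of the class, computed alike, that change has a median of -3.5 kcal/mol; its middle eight tenths run from -4.1 kcal/mol to -2.7 kcal/mol: this step lies inside that span. What to allow for on a next step of this class computed alike: 0.8 kcal/mol around the barrier at B3LYP-D3(BJ)/def2-SVP with the class's median added, as in eight of ten or more of these steps. This step's own sum, 30.7 kcal/mol, misses its barrier at ωB97M-V/def2-TZVP by 0.1 kcal/mol: within the allowance; taken as it is, the barrier at B3LYP-D3(BJ)/def2-SVP misses that at ωB97M-V/def2-TZVP by 3.6 kcal/mol; this step is itself among the 118 steps counted.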